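The question: which way round does `[S-][N+]#Cc1ccccc1` add across the vinyl group of `C=Cc1cccc(Cl)c1`, and what separates the two orientations?

Start with the groups on the reacting atoms. In `c1ccc([C:3]#[N+:7][S-:6])cc1` the phenyl ring sits on C3, C3 is joined by a triple bond to N7, and N7 carries S6, with a formal plus on N7 and a formal minus on S6. The chain therefore has carbon at one end and sulfur at the other. In `Clc1cccc([CH:2]=[CH2:9])c1`, C2 carries the chlorophenyl ring and one hydrogen, C9 is the unsubstituted methylene end of the double bond, and the chlorine sits meta to the vinyl group.

Each end of the chain must bond to one alkene carbon, so there are two orientations. On the substituted carbon at sulfur path, C3-C9 forms and S6-C2 forms: `c1ccc([C:3]#[N+:7][S-:6])cc1.Clc1cccc([CH:2]=[CH2:9])c1>>Clc1cccc([C@@H:2]2[S:6][N:7]=[C:3](c3ccccc3)[CH2:9]2)c1`. On the substituted carbon at carbon path, C3-C2 forms and S6-C9 forms: `c1ccc([C:3]#[N+:7][S-:6])cc1.Clc1cccc([CH:2]=[CH2:9])c1>>Clc1cccc([C@@H:2]2[C:3](c3ccccc3)=[N:7][S:6][CH2:9]2)c1`. On either path the alkene bond between C2 and C9 drops to a single bond, and the carbon-nitrogen triple bond is drawn as a double bond in the product. The two products, `Clc1cccc([C@H]2CC(c3ccccc3)=NS2)c1` and `Clc1cccc([C@H]2CSN=C2c2ccccc2)c1`, are five-membered rings of sulfur, nitrogen and three carbons. They differ in whether the carbon bearing the chlorophenyl ring is bonded to sulfur or to the carbon bearing the phenyl ring.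

From these structures one would expect the two ends of the chain to differ. The forecaster reasoned that sulfur would be the soft, polarizable end with the larger coefficient in the occupied frontier orbital. It reasoned that the benzylic carbon C2 would be the alkene carbon best able to carry partial positive or radical character. The forecaster reasoned that pairing C2 with S6 would give the electronically preferred orientation. The forecaster pictured the other orientation as forcing the aryl ring on C2 and the phenyl ring on C3 toward one another, and it thought that the longer sulfur-carbon bond would tolerate the substituent comfortably. The forecaster expected that the substituted carbon at sulfur path would have the lower barrier. It reasoned that the weak polarization of the alkene would limit the gap between the two barriers.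

Unless the sentence names something else, read every energy as electronic energy at ωB97M-V/def2-TZVP on geometries from B3LYP-D3(BJ)/def2-SVP in the gas phase and every barrier as measured from the separated molecules. On the choice of orientation, the blind forecast that the substituted carbon at sulfur path would have the lower barrier does not hold: the barrier in electronic energy above the separated molecules at ωB97M-V/def2-TZVP//B3LYP-D3(BJ)/def2-SVP in the gas phase on the substituted carbon at carbon path, 4.8 kcal/mol, is lower than that on the substituted carbon at sulfur path, 7.7 kcal/mol. The blind forecast of 2.5 kcal/mol for the gap by which the substituted carbon at sulfur path would lie below the other, both barriers taken in electronic energy above the separated molecules at ωB97M-V/def2-TZVP//B3LYP-D3(BJ)/def2-SVP in the gas phase, came out 5.4 kcal/mol too large.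

Now the geometry of the two saddle points. Take the substituted carbon at sulfur path: the optimised structure has C3-C9 at 2.22 Å and S6-C2 at 2.86 Å at the transition state of the substituted carbon at sulfur path. Turn to the substituted carbon at carbon path: the optimised structure there has C3-C2 at 2.26 Å and S6-C9 at 2.51 Å at the transition state of the substituted carbon at carbon path.

Setting the two paths side by side on energy, the barrier in electronic energy above the separated molecules at ωB97M-V/def2-TZVP//B3LYP-D3(BJ)/def2-SVP in the gas phase of the substituted carbon at carbon path lies 2.9 kcal/mol below that of the substituted carbon at sulfur path. The substituted carbon at carbon path is favoured over the substituted carbon at sulfur path, of the paths computed.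

How far have the forming bonds come at these two points? The bond orders are of Wiberg's kind, in the IAO basis, at B3LYP-D3(BJ)/def2-SVP. The mean share of their change in bond order that the two forming bonds have made at the transition state of the substituted carbon at carbon path, 34%, is larger than that at the transition state of the substituted carbon at sulfur path, 25%. As for position along each path, the transition state is early in both paths.

The next quantity to compare is the synchronicity. The synchronicity at the transition state of the substituted carbon at sulfur path, 0.84, and that at the transition state of the substituted carbon at carbon path, 0.86, are about the same.

What about the product side of each path? The reaction energy in electronic energy between the separate, relaxed molecules of the two sides at ωB97M-V/def2-TZVP//B3LYP-D3(BJ)/def2-SVP in the gas phase on the substituted carbon at sulfur path, -50.7 kcal/mol, and that on the substituted carbon at carbon path, -51.0 kcal/mol, are about the same.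

And what do the barriers look like on the level of the geometries? The barrier in electronic energy above the separated molecules at B3LYP-D3(BJ)/def2-SVP in the gas phase on the substituted carbon at sulfur path, 2.5 kcal/mol, is higher than that on the substituted carbon at carbon path, 1.3 kcal/mol.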